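`O=C[CH:6]=[CH2:3].C[C:1](=[O:7])[O:8][OH:5]`

The alkene carbons carry different substituents: C6 bears an aldehyde group and one hydrogen, C3 is a methylene end with two hydrogens, and the other partner is a peracid with a methyl group on its carbonyl carbon C1, as the reaction drawn here has it: `O=C[CH:6]=[CH2:3].C[C:1](=[O:7])[O:8][OH:5]>>O=C[C@@H:6]1[CH2:3][O:5]1.C[C:1]([OH:7])=[O:8]`.

The step drawn here, read from left to right, is an epoxidation of an alkene by a peracid (the Prilezhaev reaction).

In `O=C[CH:6]=[CH2:3]` the double bond joins C3 and C6, and the aldehyde carbon stands directly on C6. In `C[C:1](=[O:7])[O:8][OH:5]` a chain runs from C1 through O8 to O5, O5 carries H5, and O7 is the carbonyl oxygen on C1. The methyl group on C1 and the aldehyde group on C6 appear unchanged on both sides of the equation.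

Three bonds form and two break between the named atoms, and three others change order. The O5-O8 bond breaks and the O5-H5 bond breaks, which detaches O5 from the peracid. C3-O5 and C6-O5 form, so that O5 is bound to both alkene carbons, and C3-C6 drops to a single bond. H5 passes to O7, where the new H5-O7 bond forms. At C1, the C1-O7 bond drops to a single bond and O8-C1 rises to a double bond. The equation names these changes and gives no sequence among them.

The new ring in `O=C[C@@H:6]1[CH2:3][O:5]1` has three members, C3, C6 and O5, and C6 is a stereocentre as drawn. The second product, `CC(=O)O`, is the carboxylic acid left from the peracid.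

The geometries come from B3LYP-D3(BJ)/def2-SVP; the barriers, electronic energies in the gas phase, count from the separated molecules.

This step's barrier reads 32.4 kcal/mol at M06-2X/def2-TZVP and 29.4 kcal/mol at ωB97M-V/def2-TZVP, a move by -3.0 kcal/mol.

Its class, 149 steps computed alike, has a median of -3.9 kcal/mol for that change, with eight of ten from -4.4 kcal/mol to -3.1 kcal/mol: this step lies over the upper end of that span.

In eight of ten or more of these steps the class's median, added to the barrier at M06-2X/def2-TZVP, gave the barrier at ωB97M-V/def2-TZVP to within 0.8 kcal/mol: on a next step of the class computed alike allow for that much.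

This step's own sum, 28.5 kcal/mol, misses its barrier at ωB97M-V/def2-TZVP by 0.9 kcal/mol: more than the allowance.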